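`FC(F)(F)[C:4]#[N+:2][S-:9].[CH2:3]=[O:7]`

I start with what both reactions share. The partner is the same in each: `FC(F)(F)[C:4]#[N+:2][S-:9]`, a chain that runs from C4, which carries the trifluoromethyl group, through N2 to S9. C4 and N2 are drawn with a triple bond. The other molecule brings a carbonyl, with C3 double-bonded to O7. I write out the hydrogen case: `FC(F)(F)[C:4]#[N+:2][S-:9].[CH2:3]=[O:7]>>FC(F)(F)[C:4]1=[N:2][S:9][CH2:3][O:7]1`. C4-O7 forms and S9-C3 forms. O7-C3 drops to a single bond. C4-N2 is drawn double in the product. The product holds a five-membered ring.

Now the one change. The hydrogen member starts from `[CH2:3]=[O:7]`, the methyl member from `C[CH:3]=[O:7]`, and it ends at `C[C@H:3]1[O:7][C:4](C(F)(F)F)=[N:2][S:9]1`. One hydrogen on C3 is replaced by a methyl group. That group stands directly on C3, an atom that gains a bond.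

What does this do to the barrier? Where does a difference appear at the transition state? Which of the two new bonds does it touch? I leave these open and take the barrier, and what follows is electronic energy at ωB97M-V/def2-TZVP on geometries from B3LYP-D3(BJ)/def2-SVP in the gas phase, with each barrier counted from the separated molecules, wherever nothing else is named. Going from the hydrogen member to the methyl member raises the barrier in electronic energy above the separated molecules at ωB97M-V/def2-TZVP//B3LYP-D3(BJ)/def2-SVP in the gas phase by 2.0 kcal/mol, from 2.0 kcal/mol to 4.0 kcal/mol.

Next I look at each transition state. Charges are IAO charges and bond orders are Wiberg bond orders in the IAO basis, at B3LYP-D3(BJ)/def2-SVP. The group stands on C3. The next bond to ask about is S9-C3. I begin at its carbon end. What charge sits there? In the calculation, the charge on C3 at the transition state of the methyl member, 0.21 e, is more positive than that at the transition state of the hydrogen member, 0.06 e. Now I turn to its sulfur end, where the charge on S9 at the transition state of the hydrogen member, 0.04 e, is more positive than that at the transition state of the methyl member, 0.00 e.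

Then C4-O7, the other new bond, with the trifluoromethyl group on C4. How far has each new bond come, and what sits on the atoms of C4-O7? I commit to the computed answer: the two members are about the same in the share of its change in bond order that C4-O7 has made, the share of its change in bond order that S9-C3 has made, the charge on C4 and the charge on O7, all at the transition state. I note that and move on to the balance of the two bonds in the methyl member. Here, at the transition state of the methyl member, S9-C3 and C4-O7 are about equally far along. Where do the saddle points stand on the path? Along it, the transition state is early in both members.

Where does the step end? Comparing the two sides, I find that the reaction energy in electronic energy between the separate, relaxed molecules of the two sides at ωB97M-V/def2-TZVP//B3LYP-D3(BJ)/def2-SVP in the gas phase for the hydrogen member, -51.7 kcal/mol, is lower than that for the methyl member, -48.4 kcal/mol. I take a second look at the barriers, and in the calculation the barrier in electronic energy above the separated molecules at B3LYP-D3(BJ)/def2-SVP in the gas phase for the hydrogen member, 0.5 kcal/mol, is lower than that for the methyl member, 2.0 kcal/mol.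

Does the charge on S9 go along with the barrier here?

In this pair the lower barrier in electronic energy above the separated molecules at ωB97M-V/def2-TZVP//B3LYP-D3(BJ)/def2-SVP in the gas phase goes with the more positive charge on S9 at the transition state.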